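`C[C:6]1=[CH:7]C[CH:8]=[CH:5]1.FC(F)(F)[CH:9]=[O:2]>>C[C:6]1=[CH:5][C@H:8]2C[C@@H:7]1[C@@H:9](C(F)(F)F)[O:2]2`

`C[C:6]1=[CH:7]C[CH:8]=[CH:5]1.C[CH:9]=[O:2]>>C[C:6]1=[CH:5][C@@H:8]2C[C@H:7]1[C@H:9](C)[O:2]2`

As drawn, from left to right, either reaction is a hetero-Diels-Alder reaction of a diene with a heterodienophile.

One group separates these two drawings: the trifluoromethyl member has a trifluoromethyl group on the aldehyde carbon C9, and the methyl member has a methyl group there. C9 is one end of a new bond, so the changed group sits directly on a reacting atom. The rest of the drawing is common to both members. The diene is a five-membered carbon ring with a methyl group on C6, double bonds at C7-C6 and C5-C8, and a methylene carbon between C7 and C8. The aldehyde brings its carbon-oxygen double bond, C9-O2, and C9 also carries one hydrogen.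

Two bonds form in each reaction: C7-C9 and C8-O2. No bond breaks outright. C9-O2 drops to a single bond, C7-C6 and C5-C8 each drop to a single bond, and C6-C5 rises to a double bond. Each product is a bicyclic ether. A new six-membered ring runs through C7, C6, C5, C8, O2 and C9, and the methylene carbon bridges C7 and C8. The methyl group remains on C6, now part of the double bond C6-C5, and the changed group remains on C9, now bonded to C7 and O2.

The two barriers have one kind of zero: the separated molecules; the kind of energy and the level stay the same throughout: electronic energy, at B3LYP-D3(BJ)/def2-SVP; the geometries come from the gas phase for both media; a gap is called only where it is larger than 1.0 kcal/mol.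

In the gas phase the barrier is 3.8 kcal/mol for the trifluoromethyl member and 16.9 kcal/mol for the methyl member: the trifluoromethyl member has the lower one, by 13.1 kcal/mol.

In a conductor-like polarizable continuum model of acetonitrile, the trifluoromethyl member has a barrier of 2.5 kcal/mol and the methyl member one of 17.4 kcal/mol: the two lie 14.9 kcal/mol apart, and the trifluoromethyl member has the lower barrier.

From the gas phase to the conductor-like model of acetonitrile the trifluoromethyl member's barrier moves by -1.3 kcal/mol and the methyl member's by +0.5 kcal/mol; with its sign, as the methyl member's barrier less the trifluoromethyl member's, the gap reads +13.1 kcal/mol and then +14.9 kcal/mol: a move of 1.8 kcal/mol.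

For the 501 pairs counted in this class, which 513 reactions make up, a barrier's move has a median size of 0.9 kcal/mol, a gap's move one of 0.6 kcal/mol, and eight of ten gaps move by no more than 1.3 kcal/mol; where the gap is called in the gas phase, in 350 pairs, the order holds in the conductor-like model of acetonitrile in 322, turns in none and is too close to call in 28; this pair is among those counted.

Where a further pair of the class comes in, the gap in the gas phase stands for the gap in the conductor-like model of acetonitrile, give or take 1.3 kcal/mol in eight cases of ten; a barrier by itself moves by 0.9 kcal/mol in the median, more than a gap (0.6 kcal/mol) but less than twice as far; none of these numbers says how accurate the continuum model is.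

Here the gap moves by 1.8 kcal/mol and so lies beyond the 1.3 kcal/mol that eight of ten keep; the trifluoromethyl member has the lower barrier in the gas phase and in the conductor-like model of acetonitrile alike: the order holds.

How often such an estimate holds was counted on some computed cases of the class; for further cases it may hold less often.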